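A nitro group, a ring sulfur and a methylene carbon are the groups to look at in `O=[N+]([O-])[C:9]1=[CH:8][CH2:7][S:4][CH:1]=[CH:6]1>>O=[N+]([O-])/[C:9]([CH:8]=[CH2:7])=[CH:6]/[CH:1]=[S:4]`. On the left, a ring of six atoms holds S4 between C1 and C7. C7 is the methylene carbon, with two hydrogens, and it is joined to C8. C8 is double-bonded to C9, the carbon that carries the nitro group, two bonds away from C7. C9 is joined to C6, and C6 is double-bonded to C1.

Which bonds change? On the right the ring is gone: S4-C7 breaks, and no new bond forms between any two atoms. S4-C1 rises to a double bond at one end of the chain, and C7-C8 rises to a double bond at the other. C9-C6 rises to a double bond as well. C8-C9 drops to a single bond, and C6-C1 drops to a single bond. The nitro group stays on C9.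

As drawn, from left to right, this step is a six-electron ring opening of a 2H-thiopyran, in which the bond from sulfur to the saturated ring carbon breaks, to an open-chain thiocarbonyl compound with a cis middle double bond.

The saddle point of this step and the minima on both sides were optimised at B3LYP-D3(BJ)/def2-SVP, in the gas phase. Every other level here is a single point on those structures. How high is the barrier to breaking S4-C7, what energy lies between the two ends of the step, and how far do these numbers differ from level to level?

Energies are given in electronic energy at B3LYP-D3(BJ)/def2-SVP in the gas phase and a barrier is counted from the reactant at its lowest located minimum, unless something else is named. The calculation gives a barrier of 25.4 kcal/mol in electronic energy above the reactant at its lowest located minimum at B3LYP-D3(BJ)/def2-SVP in the gas phase. For the whole step it has a reaction energy that comes to 19.8 kcal/mol in electronic energy between the reactant and the product, each at its lowest located minimum at B3LYP-D3(BJ)/def2-SVP in the gas phase.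

What does a second level make of the same structures? On those geometries the calculation yields a barrier of 25.3 kcal/mol in electronic energy above the reactant at its lowest located minimum at B3LYP/6-31G(d)//B3LYP-D3(BJ)/def2-SVP in the gas phase. For the whole step there is a reaction energy that comes to 17.5 kcal/mol in electronic energy between the reactant and the product, each at its lowest located minimum at B3LYP/6-31G(d)//B3LYP-D3(BJ)/def2-SVP in the gas phase. How far does that barrier stand from the one at the level of the geometries? In electronic energy in the gas phase, the change from B3LYP-D3(BJ)/def2-SVP to B3LYP/6-31G(d)//B3LYP-D3(BJ)/def2-SVP moves the barrier, counted from the reactant at its lowest located minimum, by 0.1 kcal/mol: the two values count as about the same.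

What does the last level give for the two quantities on the same geometries? The barrier comes out as a barrier of 31.4 kcal/mol in electronic energy above the reactant at its lowest located minimum at ωB97X-D/def2-SVP//B3LYP-D3(BJ)/def2-SVP in the gas phase. The whole step comes out with a reaction energy that comes to 24.2 kcal/mol in electronic energy between the reactant and the product, each at its lowest located minimum at ωB97X-D/def2-SVP//B3LYP-D3(BJ)/def2-SVP in the gas phase. And the distance from the barrier at the level of the geometries? In electronic energy in the gas phase, the change from B3LYP-D3(BJ)/def2-SVP to ωB97X-D/def2-SVP//B3LYP-D3(BJ)/def2-SVP raises the barrier, counted from the reactant at its lowest located minimum, by 6.0 kcal/mol.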